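How high is the barrier to turning one aromatic ring against the other in each of these molecules? The drawings are compound P, `COc1n[c:2](OC)[c:1](-[c:4]2[c:5]([OH:8])ccc3cc(-c4cccc(O)c4)cc[c:7]32)[cH:3]n1`, whose moving bond is C4-C1, and compound Q, `C[O:17][c:9]1ccc[cH:14][c:13]1-[c:16]1[c:11](-[c:12]2cccc[cH:15]2)c(-c2ccccc2)n2ccc(C#N)[cH:18][c:19]21`, whose moving bond is C13-C16. The step, each time, is the passage of two joined aromatic rings through one plane. In both drawings the axis joins a single aromatic ring to a fused ring system: a pyrimidine meets a naphthalene in compound P, and a benzene ring meets an indolizine in compound Q. Both energies and geometries were computed with a neural network potential, OrbMol v2.

An answer begins with the atoms flanking each axis, for these are the atoms that must slide past one another as the rings come into line. Next to the axis of compound P, C7 belongs to a fused ring, C5 bears a hydroxy group, C3 bears a hydrogen and C2 bears a methoxy group. Of the four atoms beside the axis of compound Q, C9 bears a methoxy group, C14 bears a hydrogen, C11 bears an aryl ring and C19 belongs to a fused ring. Set side by side, the single ring offers a methoxy group and a hydrogen in both drawings, and each partner offers the edge of a fused ring. The difference at the axis lies in the remaining flanking group, a hydroxy group on C5 against an aryl ring on C11. These molecules differ in more than the groups next to the axis. Away from the axis, compound P carries a further phenyl ring with its own hydroxy group on the naphthalene, while compound Q carries a phenyl ring and a cyano group on the indolizine.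

Compound P comes first. In the flat form of compound P C5 lines up with C3, and C7 with C2. The angle between the two ring planes of compound P moves from about 65° through 13° in the transition structure to about 65°. The atoms to watch are O8, bonded to C5, and H3, bonded to C3. On the edge where C5 of compound P faces C3, the closest contact at the transition state is O8···H3 at 2.02 Å. The energies follow from this geometry. The scale is gas-phase electronic energy, from the starting form. The calculation returns a 25.9 kcal/mol barrier for compound P. Each barrier comes from one starting conformer only. The end minus the start of compound P comes to 0.0 kcal/mol, and the two count as level. The potential was fitted to ωB97M-V/def2-TZVPD.

Compound Q now takes the same steps. In the flat form of compound Q C9 lines up with C19, and C14 with C11. At the transition state the twist of one ring against the other of compound Q comes to 2°; it is about 55° in the form it leaves and about 55° in the form it reaches. At the transition state the torsion angle C9-C13-C16-C11 of compound Q comes to 177°. Here O17 is the oxygen of the methoxy group on C9, and H18 sits on the ring carbon bonded to C19. At the saddle point, where C9 of compound Q meets C19, O17···H18 is down to 1.93 Å. On the opposite edge, H14 is bonded to C14, and C12 is the first atom of the phenyl ring on C11. Where C14 of compound Q passes C11, the nearest approach is H14···C12 at 2.13 Å. A turn about C11-C12 of compound Q comes with the motion. At the saddle point C13-C16 of compound Q comes to 1.50 Å; it is 1.47 Å in the form it leaves and 1.47 Å in the form it reaches. The angle C14-C13-C16 of compound Q moves from 120° through 119° at the saddle to 121°. The energy profile of this motion holds a barrier of 14.3 kcal/mol for compound Q and a return barrier of compound Q of 11.9 kcal/mol. The end of compound Q lies 2.4 kcal/mol above the start. A single saddle point was computed in each molecule, and others may exist. Placing the results side by side completes the answer. The barrier of compound P is 11.6 kcal/mol higher than that of compound Q.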